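`C[C:2]1(C)[CH:6]=[C:8](c2ccc([N+](=O)[O-])cc2)[CH:1]=[CH:4][S:7]1`

Which of the bonds S7-C2, S7-C4, C2-C6, C6-C8, C8-C1 and C1-C4 have to be made or broken in `C[C:2]1(C)[CH:6]=[C:8](c2ccc([N+](=O)[O-])cc2)[CH:1]=[CH:4][S:7]1>>C[C:2](C)=[CH:6]/[C:8](c1ccc([N+](=O)[O-])cc1)=[CH:1]\[CH:4]=[S:7]`? The step drawn here, read from left to right, is a six-electron ring opening of a 2H-thiopyran, in which the bond from sulfur to the saturated ring carbon breaks, to an open-chain thiocarbonyl compound with a cis middle double bond. Start with the left side, where you have a six-membered ring of five carbons and one sulfur. What stands on the right? You have an open chain of the same six atoms, running from C2 to S7. What is gone on the product side? S7-C2 breaks, and its two atoms become the two ends of the chain. And what is new? No new bond forms between atoms that were apart in the ring: the count is one bond broken and none made. The remaining changes are changes of order, and you can read them off the drawing. C2-C6 rises to a double bond. C6-C8 drops to a single bond. C8-C1 rises to a double bond. C1-C4 drops to a single bond. S7-C4 rises to a double bond, and this is the thiocarbonyl group of the product. What sits at these atoms? C2 bears two methyl groups, which mark the carbon end of the chain. C8 bears a phenyl ring with a nitro group para to C8. C6, C1 and C4 each bear one hydrogen. And S7? It bears no substituent: on the left it is a ring sulfur, on the right a terminal sulfur. Energies, geometries and harmonic frequencies alike come from B3LYP-D3(BJ)/def2-SVP, gas phase; each reaction energy is the difference between the reactant and the product, each at its lowest located minimum: what the product side has, less what the reactant side has; in this class one molecule becomes another. This step's reaction energy is 15.4 kcal/mol in electronic energy and 14.3 kcal/mol with zero-point energy: a correction of -1.1 kcal/mol. Every vibration keeps some energy even at absolute zero, its zero-point energy; no molecule is gained or lost here, so the correction reflects stiffer or softer vibrations, not more or fewer of them. Leaving the class aside and counting all 14,077 computed steps in which one molecule becomes another, none larger than 26 non-hydrogen atoms, the corrections centre on a median of 0.0 kcal/mol, with four in five between -0.9 kcal/mol and +1.8 kcal/mol; where no class is known, nothing is added to the electronic reaction energy; keep a margin of 1.8 kcal/mol. Counting this class alone, 290 steps give a median correction of -1.0 kcal/mol, four in five between -1.2 kcal/mol and -0.8 kcal/mol; this step lies inside that range. For a further step of the class: take 1.0 kcal/mol off its electronic reaction energy to obtain the one with zero-point energy; margin 0.2 kcal/mol, as far as that range reaches from the median; such a margin covers the correction alone and says nothing of how accurate either reaction energy is. Worked on this step, the rule by the count of molecules keeps 15.4 kcal/mol; computed: 14.3 kcal/mol; 1.1 kcal/mol apart, inside the count's margin of 1.8 kcal/mol. By the class's rule the estimate is 15.4 kcal/mol less 1.0 kcal/mol, or 14.4 kcal/mol: a gap of 0.1 kcal/mol to the computed 14.3 kcal/mol, inside that rule's margin of 0.2 kcal/mol; here the class's rule comes nearer.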